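`O=C(c1ccc[c:9]([N:1]=[N+:2]=[N-:7])[n:5]1)C(F)(F)F`

What barrier, what N5-N7 distance at the saddle point and what position of the transition state belong to the step below? The forecaster could see the structures, the bonds that change, the level and the medium, and it could see no number of the calculation. The step as drawn is `O=C(c1ccc[c:9]([N:1]=[N+:2]=[N-:7])[n:5]1)C(F)(F)F>>O=C(c1ccc[c:9]2[n:1][n:2][n:7][n:5]12)C(F)(F)F`. As drawn, from left to right, this step is an azide-tetrazole ring closure.

The structures give the starting point. In the reactant, the chain N1, N2, N7 hangs on C9 of a six-membered ring. N5 is the ring nitrogen next to C9, and the trifluoroacetyl group stands on the carbon at the other side of N5. In the product N5 and N7 are joined, so a five-membered ring closes, fused to the six-membered one. N5-N7 is the one bond that forms.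

The forecaster reasoned that the lone pair on N5 would attack N7 while the azide chain swung toward N5. It pictured the approach of these two atoms as the heart of the motion, accompanied by bending at N1. The forecaster argued that the carbonyl and trifluoromethyl parts of the acyl group would pull electron density out of the ring. That pull should make N5 a poorer nucleophile and should raise the barrier above that of the unsubstituted parent. The forecaster thought that the six-membered ring would have to sacrifice part of its sextet and that the azide would have to bend. Bending was expected to cost energy early, with bond formation coming behind it. The forecaster concluded that the new bond would be well developed at the transition state and still long. It judged that the transition state would be central, midway between the open azide and the closed ring.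

Now the calculation. It locates a saddle point with a single imaginary frequency of 329i cm-1, and the path runs in one stage. For the energies, unless something else is named, an energy here is an electronic energy at M06-2X/def2-TZVP on geometries from B3LYP-D3(BJ)/def2-SVP in the gas phase, and a barrier is counted from the minimum at the reactant end of the path. The climb from the open azide comes out as a barrier of 26.3 kcal/mol in electronic energy above the minimum at the reactant end of the path at M06-2X/def2-TZVP//B3LYP-D3(BJ)/def2-SVP in the gas phase. The blind forecast of 24.0 kcal/mol for the barrier in electronic energy above the minimum at the reactant end of the path at M06-2X/def2-TZVP//B3LYP-D3(BJ)/def2-SVP in the gas phase lies 2.3 kcal/mol under the calculated value. The step as a whole carries a 5.9 kcal/mol reaction energy in electronic energy between the minima at the two ends of the path at M06-2X/def2-TZVP//B3LYP-D3(BJ)/def2-SVP in the gas phase.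

Next comes the geometry of the new bond. The optimised saddle point has N5-N7 measuring 1.89 Å at the transition state. The forecast of 2.05 Å for N5-N7 is 0.16 Å longer than the calculated value. The path ends with N5-N7 measuring 1.35 Å at the product end of the path.

The electrons come next, and the bond orders are of Wiberg's kind, in the IAO basis and the charges are IAO charges, at B3LYP-D3(BJ)/def2-SVP. The ring nitrogen goes from a charge of -0.31 e on N5 at the reactant end of the path to a charge of -0.16 e on N5 at the transition state. The end of the azide chain goes from a charge of -0.11 e on N7 at the reactant end of the path to a charge of -0.06 e on N7 at the transition state. At the saddle point the calculation has a bond order of 0.53 for N5-N7, alongside a bond order of 1.23 for C9-N1 and a bond order of 2.04 for N2-N7. N5-N7 has covered 44% of the way to its product bond order.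

That leaves the position of the saddle point on the path. The blind forecast that the transition state would be central holds: this is a central transition state.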